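The forecaster thought first of the azide chain on the left of the arrow and of the ring nitrogen one bond away from its carbon. Here is the step as drawn, for my own later use: `C[Si](C)(C)c1cnc[c:8]([N:3]=[N+:9]=[N-:5])[n:4]1>>C[Si](C)(C)c1cnc[c:8]2[n:3][n:9][n:5][n:4]12`. As drawn, from left to right, this step is an azide-tetrazole ring closure.

Reading the drawing: the left side has a six-membered ring with two nitrogens, N4 among them. C8 is bonded to N4 and carries the azide chain, which runs N3, N9, N5. The trimethylsilyl group stands on the other ring carbon bonded to N4. On the right the chain has closed onto the ring, so a five-membered ring is fused to the six-membered one. Its atoms are C8, N3, N9, N5 and N4. One bond forms, N4-N5, and none breaks. Silicon stays on its ring carbon on both sides of the arrow.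

The forecaster reasoned that N4 would attack the terminal nitrogen N5 with its lone pair. It reasoned that the second ring nitrogen would withdraw density and leave N4 a poor donor. The forecaster argued that the azide would have to rotate and then bend. It expected the bending of the linear azide to be the main cost of the barrier. A poor donor should also push the barrier somewhat above that of an electron-rich ring. The forecaster guessed a value for the barrier from this reasoning. The forecaster expected N4-N5 to be still long at the saddle, with the normal single bond of the product as its yardstick. It expected the azide to be strongly bent by then. The forecaster reasoned that much reorganisation would have happened while the new bond was only partly formed. The forecaster concluded that the transition state would be central.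

So to the calculation, taking the energies, then the new bond, then the look of the saddle point. Convention for all that comes: unless something else is named, an energy here is a free energy (low modes after Grimme, 1 atm) at ωB97M-V/def2-TZVP on geometries from B3LYP-D3(BJ)/def2-SVP in the gas phase and a barrier is counted from the minimum at the reactant end of the path.

What is the energy balance of the closure? For the step as a whole, the calculation has a -6.1 kcal/mol reaction energy at ωB97M-V/def2-TZVP//B3LYP-D3(BJ)/def2-SVP in the gas phase, in free energy (low modes after Grimme, 1 atm), between the minima at the two ends of the path.

How far does a surrounding medium move the barrier? At B3LYP-D3(BJ)/def2-SVP, in electronic energy, a conductor-like polarizable continuum model of acetonitrile in place of the gas phase moves the barrier, counted from the reactant at its lowest located minimum, by 0.9 kcal/mol: the two values count as about the same. At B3LYP-D3(BJ)/def2-SVP, in electronic energy, the SMD (solvation model based on density) continuum model of acetonitrile in place of the gas phase lowers the barrier, counted from the reactant at its lowest located minimum, by 1.7 kcal/mol. The same pair of models, with the other medium, comes next. At B3LYP-D3(BJ)/def2-SVP, in electronic energy, a conductor-like polarizable continuum model of toluene in place of the gas phase moves the barrier, counted from the reactant at its lowest located minimum, by 0.4 kcal/mol: the two values count as about the same. At B3LYP-D3(BJ)/def2-SVP, in electronic energy, the SMD (solvation model based on density) continuum model of toluene in place of the gas phase lowers the barrier, counted from the reactant at its lowest located minimum, by 1.2 kcal/mol.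

Now the height itself, level by level. On the geometries optimised at B3LYP-D3(BJ)/def2-SVP, the saddle point's and those of the minima on both sides, the barrier in free energy (low modes after Grimme, 1 atm) above the minimum at the reactant end of the path in the gas phase comes to 19.0 kcal/mol at B3LYP-D3(BJ)/def2-SVP, 22.4 kcal/mol at M06-2X/def2-TZVP, 18.6 kcal/mol at PBE0-D3(BJ)/def2-TZVP, 20.8 kcal/mol at ωB97X-D/def2-TZVP and 19.2 kcal/mol at ωB97M-V/def2-TZVP. The blind forecast of 22.0 kcal/mol for the barrier in free energy (low modes after Grimme, 1 atm) above the minimum at the reactant end of the path at ωB97M-V/def2-TZVP//B3LYP-D3(BJ)/def2-SVP in the gas phase came out 2.8 kcal/mol too high.

Next, the shape of the path and the new bond. Along the path the bonds change in one stage. How far apart are the two joining atoms at the top? The optimised saddle point has an N4-N5 distance of 2.02 Å at the transition state, and the forecast of 2.00 Å for N4-N5 came out 0.02 Å too short, which counts as a hit. The closed ring then has an N4-N5 distance of 1.35 Å at the product end of the path.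

Now the look of the saddle point, with one convention for it: bond orders are Wiberg bond orders in the IAO basis and charges are IAO charges, at B3LYP-D3(BJ)/def2-SVP.

Charges on the two joining atoms come next, each beside its own starting value. The calculation starts from N4 with a charge of -0.30 e at the reactant end of the path, and the saddle point has N4 with a charge of -0.17 e at the transition state. The partner atom starts as N5 with a charge of -0.13 e at the reactant end of the path, and the saddle point has N5 with a charge of -0.09 e at the transition state.

Then the bonds along the chain. The saddle point carries a bond order of 0.43 for N4-N5, beside it a bond order of 1.18 for C8-N3 and a bond order of 2.11 for N9-N5. N4-N5 has made 34% of its change in bond order. The blind forecast that the transition state would be central does not hold: the saddle point is early.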